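Looking at `C/[C:5](=[N:6]\C(F)(F)F)[O:3][c:7]1ccccc1>>C[C:5]([N:6](C(F)(F)F)[c:7]1ccccc1)=[O:3]`, which bonds have to be made and broken, and how high is the barrier of this step at each of the two levels?

As drawn, from left to right, this step is a Chapman rearrangement.

Take the bonds in turn. At the labelled ring carbon, C7-N6 forms and C7-O3 breaks. Between the other labelled atoms, O3-C5 rises to a double bond and C5-N6 drops to a single bond. The drawn structures show no change at any other bond. O3, C5 and N6 stay linked in one chain, and C7 leaves the oxygen end of that chain for the nitrogen end.

The reactant is an imidate, and it is one molecule, so all of these changes happen inside it. C5 carries three groups: a methyl group, O3 by a single bond, and N6 by a double bond. O3 links C5 to the phenyl ring through C7. N6 bears the trifluoromethyl group as its one substituent besides C5. The phenyl ring has six carbons, and C7 is the labelled one among them. The other five carry hydrogens and no substituents. The methyl group on C5 and the three fluorines on the carbon attached to N6 take no part in the bond changes as drawn.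

The product is an amide with the same atoms as the reactant. New in it are the bond from N6 to the phenyl ring at C7 and the carbonyl group at C5. N6 now bears three carbons, and O3 is bonded to C5 alone.

Electronic energies in the gas phase, barriers from the reactant at its lowest located minimum; both levels on geometries from B3LYP-D3(BJ)/def2-SVP.

The barrier of this step: 45.6 kcal/mol at B3LYP-D3(BJ)/def2-SVP; 44.8 kcal/mol at B3LYP-D3(BJ)/def2-TZVP; the move, -0.8 kcal/mol.

Of its class 102 steps are computed alike: for them that move has a median of -0.5 kcal/mol, and eight of ten lie between -1.8 kcal/mol and +0.1 kcal/mol: this step lies inside that span.

Between B3LYP-D3(BJ)/def2-SVP and B3LYP-D3(BJ)/def2-TZVP the class's median move is small, -0.5 kcal/mol: on a next step of this class computed alike it is the allowance that counts: 1.3 kcal/mol around the barrier at B3LYP-D3(BJ)/def2-SVP with the median added, as in eight of ten or more of these steps.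

This step's own sum, 45.1 kcal/mol, misses its barrier at B3LYP-D3(BJ)/def2-TZVP by 0.3 kcal/mol: within the allowance.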